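One bond has to break and none has to form in `C[C:6]1=[CH:2][S:9][C@H:3]1Oc1ccccc1>>C/[C:6]([CH:2]=[S:9])=[CH:3]\Oc1ccccc1`: S9-C3 is lost. The reactant, `C[C:6]1=[CH:2][S:9][C@H:3]1Oc1ccccc1`, is a four-membered ring of one sulfur atom and three carbon atoms. Around this ring, S9 is bonded to C2 and C3, and C6 is bonded to C2 and C3. The ring's double bond joins C2 and C6. C6 bears the methyl group, C2 bears one hydrogen, and C3 bears one hydrogen and the phenoxy group. The oxygen of the phenoxy group keeps its bond to C3, and the methyl carbon keeps its bond to C6. Breaking S9-C3 opens the ring, so S9, C2, C6 and C3 end up as a chain in that order. In the product, `C/[C:6]([CH:2]=[S:9])=[CH:3]\Oc1ccccc1`, S9 is the end of this chain, doubly bonded to C2, and C3 is doubly bonded to C6. As drawn, S9-C2 rises to a double bond, C6-C3 rises to a double bond, and C2-C6 drops to a single bond.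

The step drawn here, read from left to right, is a four-electron ring opening of a 2H-thiete. Bond orders are Wiberg bond orders in the IAO basis. Unless something else is named, an energy here is an electronic energy at B3LYP-D3(BJ)/def2-SVP in the gas phase and a barrier is counted from the minimum at the reactant end of the path. The path runs in one stage.

The bond to watch along the path is S9-C3. 1% of the way along the stretch of the path in which the bonds change, the electronic energy at B3LYP-D3(BJ)/def2-SVP in the gas phase lies 1.8 kcal/mol above the minimum at the reactant end of the path; S9-C3 measures 2.02 Å (bond order 0.84). At what place on the path does S9-C3 pass the midpoint of its change? S9-C3 reaches half of its change at 46% of the stretch of the path in which the bonds change. Where does the transition state lie? 48% of that stretch lies before the transition state. Which length and bond order does S9-C3 have at that place? 48% of the way along the stretch of the path in which the bonds change, the electronic energy at B3LYP-D3(BJ)/def2-SVP in the gas phase lies 9.5 kcal/mol above the minimum at the reactant end of the path; S9-C3 measures 2.50 Å (bond order 0.47). How high is the transition state? The calculation gives a barrier of 9.5 kcal/mol at B3LYP-D3(BJ)/def2-SVP in the gas phase, in electronic energy, above the minimum at the reactant end of the path. Beside it stands a barrier of 15.0 kcal/mol at ωB97M-V/def2-TZVP//B3LYP-D3(BJ)/def2-SVP in the gas phase, in electronic energy, above the minimum at the reactant end of the path. How far has the bond change come at the transition state? Judged by how far the bond change has come at the transition state, 54% (under 40% early, over 60% late), the transition state is central; the per cent of the stretch says where it lies on the way, which is another measure.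

On the product side of the barrier, the bond to look at is again S9-C3. 75% of the way along the stretch of the path in which the bonds change, the electronic energy at B3LYP-D3(BJ)/def2-SVP in the gas phase lies 6.1 kcal/mol above the minimum at the reactant end of the path; S9-C3 measures 2.73 Å (bond order 0.23). The point at 75% of that stretch is not the path's end: its energy stands 13.4 kcal/mol above the minimum at the product end of the path. The step as a whole has a -7.3 kcal/mol reaction energy at B3LYP-D3(BJ)/def2-SVP in the gas phase, in electronic energy, between the minima at the two ends of the path.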